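The question is which bonds change in `CC(C)=[C:9]1[O:7][C:4](=O)[C@H:5]1c1ccoc1>>CC(C)=[C:9]=[O:7].O=[C:4]=[CH:5]c1ccoc1`, and what each molecule on the two sides is. C5 carries one hydrogen and a furan ring, joined through a furan carbon that has no bond to the furan oxygen, and it is drawn as a stereocentre. C9 carries a double bond to a carbon with two methyl groups, and C4 carries a carbonyl oxygen. The step drawn here, read from left to right, is a [2+2] cycloreversion of a 4-alkylidene beta-lactone to two ketenes. The reactant `CC(C)=[C:9]1[O:7][C:4](=O)[C@H:5]1c1ccoc1` holds a four-membered ring, a lactone. Within that ring, C5 is bonded to C4 and C9, and O7 is bonded to the same two carbons. The product `CC(C)=[C:9]=[O:7]` is dimethylketene: C9 is its central carbon, double-bonded to O7 and to the carbon with the two methyl groups. The product `O=[C:4]=[CH:5]c1ccoc1` is a ketene bearing the furan ring: C4 is its central carbon, double-bonded to the carbonyl oxygen of the lactone and to C5. Two bonds of the ring break, C5-C9 and C4-O7. C5-C4 rises to a double bond, and O7-C9 rises to a double bond. No pair of atoms is newly joined on the product side. Electronic energies in the gas phase are used throughout; both levels are run on one set of geometries, from B3LYP-D3(BJ)/def2-SVP; each reaction energy is taken between the separate, relaxed molecules of the two sides. For this step the calculation gives a reaction energy of 30.5 kcal/mol at M06-2X/def2-TZVP and of 33.1 kcal/mol at ωB97M-V/def2-TZVP; that is a shift of +2.6 kcal/mol. Within the class, over 54 counted steps, the median shift is +1.3 kcal/mol and eight of ten fall between +0.9 kcal/mol and +2.4 kcal/mol; among those counted, this step lies over that span. With a further step of this class in hand, the reaction energy at ωB97M-V/def2-TZVP is estimated as the one at M06-2X/def2-TZVP plus 1.3 kcal/mol, usually to within 1.1 kcal/mol (how far that span reaches from its median); it is the shift's spread that the margin measures: how near either level comes to the true value is another matter. For this step the rule yields 30.5 kcal/mol plus 1.3 kcal/mol, that is 31.8 kcal/mol; the calculation at ωB97M-V/def2-TZVP has 33.1 kcal/mol; the difference, 1.3 kcal/mol, is outside the margin.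

How often such an estimate holds was counted on some computed cases of the class; for further cases it may hold less often.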